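Student: How high is the barrier for opening `CN1C2(N)C=NC12N` to `Cn1c(N)cnc1N`, and what does the transition state look like?

Tutor: Let me begin with a forecaster who saw only the two structures. The forecaster thought at once of a ring opening in which the bond shared by two fused rings gives way. You can read the frame off the drawing yourself. With labels the reactant is `CN1[C:4]2(N)[N:9]=[CH:3][C:5]12N`. The methylated nitrogen, C4 and C5 make up a three-membered ring. C4 and C5 also belong to a second ring that holds N9 and C3. Each of C4 and C5 carries an amino group. In the product, `Cn1[c:4](N)[n:9][cH:3][c:5]1N`, the three-membered ring is gone, and a single five-membered ring remains. The one bond that breaks is C4-C5.

From there the forecaster reasoned toward the energy. It expected the opening to release a great deal of energy, and it argued that such a release should go with a low barrier. The forecaster reasoned that the lone pairs of the neighbouring nitrogen atoms would support C4 and C5 while the bond between them stretches. It expected this support to bring the barrier down further. On the same grounds the forecaster concluded that the transition state would be early. The forecaster pictured the breaking bond as stretched only a short way beyond an ordinary single bond at that point.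

Now to what the calculation gives, starting with geometry. The calculation finds C4-C5 measuring 1.50 Å at the reactant end of the path. At the saddle point it finds C4-C5 measuring 1.75 Å at the transition state. On that distance: the forecast of 1.95 Å for C4-C5 is 0.20 Å longer than the calculated value.

The next question is how far the bonding itself has changed there. A word on terms: by bond order is meant the Wiberg bond order in the IAO basis, by charge the IAO charge, at B3LYP-D3(BJ)/def2-SVP. The calculation gives C4-C5 with a bond order of 0.51 at the transition state, and C4-C5 stands at 46% of its change in bond order. Among the neighbouring ring bonds it gives C5-C3 with a bond order of 1.13, C3-N9 with a bond order of 1.69 and C4-N9 with a bond order of 0.97. As for the course of the path, the path runs in one stage. On the position of the saddle point: the blind forecast that the transition state would be early does not hold: the saddle point is central.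

The two carbon atoms can also be followed by their charges. The calculation gives C4 with a charge of 0.31 e at the reactant end of the path and C4 with a charge of 0.41 e at the transition state. For the other carbon it gives C5 with a charge of 0.08 e at the reactant end of the path and C5 with a charge of -0.07 e at the transition state.

That leaves the energies you asked about. The convention is this: barriers are counted from the minimum at the reactant end of the path; unless something else is named they are given in electronic energy, in the gas phase, at ωB97M-V/def2-TZVP//B3LYP-D3(BJ)/def2-SVP. For the whole step the calculation gives a -82.2 kcal/mol reaction energy in electronic energy between the minima at the two ends of the path at ωB97M-V/def2-TZVP//B3LYP-D3(BJ)/def2-SVP in the gas phase. For the climb to the saddle point it gives a barrier in electronic energy above the minimum at the reactant end of the path at ωB97M-V/def2-TZVP//B3LYP-D3(BJ)/def2-SVP in the gas phase that comes to 10.0 kcal/mol. On the barrier: the blind forecast of 15.0 kcal/mol for the barrier in electronic energy above the minimum at the reactant end of the path at ωB97M-V/def2-TZVP//B3LYP-D3(BJ)/def2-SVP in the gas phase lies 5.0 kcal/mol over the calculated value.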